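For the step `C[C@H:8]1[C:7](=[O:3])[CH2:4][CH:1]=[C:6]1Br>>C/[CH:8]=[C:6](/Br)[CH:1]=[CH2:4].[C-:7]#[O+:3]`, how high is the barrier, how long are the two breaking bonds at the transition state, and where on the path does that transition state stand?

The forecaster could see the structures, the bonds that change, the level and the medium, but no number of the calculation. The reactant `C[C@H:8]1[C:7](=[O:3])[CH2:4][CH:1]=[C:6]1Br` is a five-membered ring ketone. Its carbonyl carbon C7 carries O3 and is joined to C8 and C4. C8 bears a methyl group, C4 is a methylene, and C1 and C6 share the ring double bond, with bromine on C6. Both C8-C7 and C4-C7 break, so C7 leaves the ring with O3 as `[C-]#[O+]`, and the four remaining ring carbons become the diene `[CH2:4]=[CH:1]/[C:6](Br)=[CH:8]\C`. C8-C6 rises to a double bond, C1-C4 rises to a double bond, and C6-C1 drops to a single bond. The step drawn here, read from left to right, is a cheletropic loss of carbon monoxide from a cyclic ketone to a diene.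

The forecaster reasoned that both bonds from C7 should break in one concerted motion while the ring pi bond shifts. It reasoned that the driving force should be the exchange of two ring sigma bonds for a conjugated diene and the strong triple bond of carbon monoxide. The forecaster argued that the two carbon-carbon sigma bonds must stretch before the gain in pi bonding and the tightening of the carbonyl pay back. It expected the methyl group on C8 to stabilise developing partial radical or cationic character there, and it expected this to take something off the barrier of an unsubstituted ring. It also expected C8-C7 to be the longer of the two bonds at the transition state, with C4-C7 somewhat less stretched. The forecaster judged that with both bonds stretched and the carbonyl short of a true triple bond the transition state should be central.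

The height of the climb is the thing to settle next. Barriers are counted from the reactant at its lowest located minimum; unless something else is named they are given in electronic energy, in the gas phase, at ωB97M-V/def2-TZVP//B3LYP-D3(BJ)/def2-SVP. On the geometries optimised at B3LYP-D3(BJ)/def2-SVP, the saddle point's and those of the minima on both sides, the barrier in electronic energy above the reactant at its lowest located minimum in the gas phase comes to 56.6 kcal/mol at B3LYP-D3(BJ)/def2-SVP, 54.5 kcal/mol at B3LYP-D3(BJ)/6-31G(d), 52.6 kcal/mol at B3LYP-D3(BJ)/def2-TZVP, 65.4 kcal/mol at ωB97X-D/def2-SVP and 59.4 kcal/mol at ωB97M-V/def2-TZVP. The blind forecast of 47.0 kcal/mol for the barrier in electronic energy above the reactant at its lowest located minimum at ωB97M-V/def2-TZVP//B3LYP-D3(BJ)/def2-SVP in the gas phase lies 12.4 kcal/mol under the calculated value.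

The medium is the next question. Going from the gas phase to a conductor-like polarizable continuum model of toluene at B3LYP-D3(BJ)/def2-SVP, in electronic energy, moves the barrier, counted from the reactant at its lowest located minimum, by 0.9 kcal/mol, which counts as about the same. Going from the gas phase to a conductor-like polarizable continuum model of acetonitrile at B3LYP-D3(BJ)/def2-SVP, in electronic energy, raises the barrier, counted from the reactant at its lowest located minimum, by 1.6 kcal/mol. For the step as a whole the calculation arrives at a reaction energy in electronic energy between the separate, relaxed molecules of the two sides at ωB97M-V/def2-TZVP//B3LYP-D3(BJ)/def2-SVP in the gas phase that comes to 25.0 kcal/mol.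

Now the geometry. The path opens with a C8-C7 distance of 1.54 Å at the reactant end of the path and a C4-C7 distance of 1.53 Å. The saddle point of the calculation has a C8-C7 distance of 2.09 Å at the transition state. The forecast of 2.30 Å for C8-C7 is 0.21 Å longer than the calculated value. The other breaking bond stands at a C4-C7 distance of 2.20 Å. The forecast of 2.10 Å for C4-C7 is 0.10 Å shorter than the calculated value and counts as a hit. The forecast that C8-C7 would be the longer of the two bonds at the transition state does not hold: C4-C7 is the longer.

What remains is the look of the saddle point, and for that the bonds need a common measure. Charges are IAO charges and bond orders are Wiberg bond orders in the IAO basis, at B3LYP-D3(BJ)/def2-SVP. The two breaking bonds appear as C8-C7 with a bond order of 0.41 at the transition state and C4-C7 with a bond order of 0.36. Within the carbon chain the computed structure has C8-C6 with a bond order of 1.36, C1-C4 with a bond order of 1.44 and C6-C1 with a bond order of 1.41. The departing carbonyl has C7-O3 with a bond order of 2.26. C7 carries 0.39 e on C7 at the reactant end of the path, and then 0.20 e on C7 at the transition state.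

How far have the bonds come? Along the path the bonds change in one stage. C8-C7 has made 57% of its change in bond order at the transition state, and C4-C7 has made 63% of its change in bond order. The two breaking bonds have made 60% of their change in bond order on average. The blind forecast that the transition state would be central holds: the transition state is central.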